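A: Read the reactant `[H]/[N:9]=[C:5](/C[CH2:6][CH3:8])NC` as drawn. C5 carries a double bond to N9, a methylamino group and a methylene group. That methylene links C5 to C6, and C6 is bonded to the terminal methyl carbon C8. N9 bears one hydrogen.

B: And the product?

A: `CN[CH:5](C[CH:6]=[CH2:8])[NH2:9]`. Two hydrogens change places. C6-H6 breaks and C5-H6 forms. C8-H8 breaks and N9-H8 forms. C6-C8 rises to a double bond, and C5-N9 drops to a single bond. It is one molecule on each side.

B: What would one expect from the drawings alone?

A: The forecaster reasoned that the two transfers differ in kind. It thought that H8 reaches N9 through a comfortable cyclic arrangement, and that the nitrogen should be a willing acceptor. It pictured H6 as hopping to C5 over the methylene carbon in a small cyclic arrangement with poor overlap. The forecaster concluded that the transfer of H8 should be the more advanced one at the saddle point, with C8-H8 well stretched. It expected H6 to sit at some distance from C5. The barrier was expected to be large, since the forecaster thought that nothing assists the shift from carbon to carbon.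

B: Which atoms make up the ring at the saddle point?

A: The reacting atoms form a ring of six: C5, H6, C6, C8, H8 and N9. For the four bonds to hydrogen the calculation gives 1.22 Å for C5-H6 and 1.73 Å for N9-H8 and 1.75 Å for C6-H6 and 1.19 Å for C8-H8 at the transition state.

B: What of the two lengths that were forecast?

A: On the new bond at C5: the forecast of 1.46 Å for C5-H6 was 0.24 Å too long. On the breaking bond at C8: the forecast of 1.38 Å for C8-H8 was 0.19 Å too long.

B: Lengths are one gauge. What do bond orders mean here?

A: For the definitions, charges are IAO charges and bond orders are Wiberg bond orders in the IAO basis, at B3LYP-D3(BJ)/def2-SVP on the data set's geometries. On the transfer of H6: C6-H6 stands at 76% of its change in bond order at the transition state, and C5-H6 stands at 73% of its change in bond order. On the transfer of H8: C8-H8 stands at 26% of its change in bond order, and N9-H8 stands at 23% of its change in bond order.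

B: And the two bonds that the forecaster compared?

A: On C8-H8 and C5-H6: the blind forecast that C8-H8 would be further along than C5-H6 at the transition state does not hold: C5-H6 is further along than C8-H8 at the transition state.

B: Is H6 hydride-like at the saddle point? What charges does the calculation give?

A: It gives a charge of 0.09 e on H6 at the transition state and a charge of 0.17 e on H8. The two acceptor atoms show a charge of 0.16 e on C5 and a charge of -0.56 e on N9.

B: How evenly do the four bonds share the change, and where does the saddle point stand between the two sides?

A: The calculation gives a synchronicity of 0.66 at the transition state. On the mean: on average the four forming and breaking bonds stand at 49% of their change in bond order at the transition state, and the transition state is central.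

B: What of the two heavy-atom bonds in the ring?

A: The calculation gives C6-C8 with a bond order of 1.26 at the transition state and C5-N9 with a bond order of 1.29.

B: Now the energies. By which convention?

A: Throughout, the level is B3LYP-D3/TZVP in the gas phase and the energies are given in electronic energy, unless something else is named; a barrier is counted from the reactant as the data set optimised it on its own. The RGD1 data set gives the energies, at B3LYP-D3/TZVP; ours, on the set's geometries, are the bond orders and charges, at B3LYP-D3(BJ)/def2-SVP; the set assigned the saddle point to this reaction with a trained classifier, and it reports no path followed from it at a DFT level.

B: How high is the climb?

A: The calculation gives a 99.5 kcal/mol barrier in electronic energy at B3LYP-D3/TZVP in the gas phase (above the reactant as the data set optimised it on its own). On that height: the blind forecast of 76.0 kcal/mol for the barrier in electronic energy at B3LYP-D3/TZVP in the gas phase (above the reactant as the data set optimised it on its own) was 23.5 kcal/mol too low.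

B: How do the two sides compare?

A: The calculation gives a reaction energy of 20.8 kcal/mol in electronic energy at B3LYP-D3/TZVP in the gas phase (between the molecules of the two sides, each as the data set optimised it on its own).

B: And the way back?

A: For the back reaction the calculation gives a 78.7 kcal/mol reverse barrier in electronic energy at B3LYP-D3/TZVP in the gas phase (above the product as the data set optimised it on its own).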